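A: Start from what is drawn. The reactant is `C[CH2:5][O:9][C:2](=O)[NH:8]O`. The methylene carbon C5 carries a methyl group and is bonded to O9. O9 is bonded to the carbonyl carbon C2, which also bears a doubly bonded oxygen and the nitrogen N8. N8 carries a hydrogen and a hydroxyl group.

B: And the products?

A: `C[CH2:5][NH:8]O` and `O=[C:2]=[O:9]`. The ethyl group ends up on nitrogen. C5-N8 forms, C5-O9 breaks, N8-C2 breaks. The reacting atoms C5, O9, C2 and N8 make a ring of four atoms at the transition state.

B: What would somebody make of that from the structures alone?

A: A forecaster reasoned that, with no outside base or nucleophile, the ethyl group would have to migrate within that tight four-centre array. It reasoned that the small ring could not offer C5 a linear line of attack. It expected cationic character on the migrating ethyl and anionic character on nitrogen, which it thought the neighbouring groups could steady only in part. The forecaster concluded that the climb would be costly.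

B: And the sequence?

A: The forecaster pictured O9 as a leaving group that would improve once carbon dioxide began to take form. It expected C5-O9 to stretch while the ethyl group would be largely detached before the bond to nitrogen tightened. The forecaster judged that the transition state would sit centrally between reactant and product. It also expected the motion to run in two stages through one transition state.

B: Then walk the path. State the conventions.

A: For the energies, barriers are counted from the minimum at the reactant end of the path; unless something else is named they are given in electronic energy, in the gas phase, at B3LYP-D3(BJ)/def2-SVP. For the bonds, by bond order is meant the Wiberg bond order in the IAO basis.

B: Where do the four ring atoms stand at the start of the bond changes?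

A: Look at the distance from C5 to the nitrogen and at the bond to O9: 1% into the stretch of the path in which the bonds change, the electronic energy at B3LYP-D3(BJ)/def2-SVP in the gas phase stands at 16.1 kcal/mol above the minimum at the reactant end of the path; C5-N8 is 2.49 Å long (bond order 0.01), C5-O9 is 1.60 Å long (0.84), N8-C2 is 1.40 Å long (1.05).

B: How high is the top?

A: The path passes over a barrier in electronic energy above the minimum at the reactant end of the path at B3LYP-D3(BJ)/def2-SVP in the gas phase that comes to 55.8 kcal/mol. A single-point energy on the same geometries yields a barrier in electronic energy above the minimum at the reactant end of the path at ωB97M-V/def2-TZVP//B3LYP-D3(BJ)/def2-SVP in the gas phase that comes to 59.6 kcal/mol.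

B: And the height against what was foreseen?

A: The blind forecast of 55.0 kcal/mol for the barrier in electronic energy above the minimum at the reactant end of the path at B3LYP-D3(BJ)/def2-SVP in the gas phase lies 0.8 kcal/mol under the calculated value and counts as a hit.

B: Where along the bond changes is that summit?

A: In the calculation the transition state comes at 28% of the stretch of the path in which the bonds change. Regarding its position, the blind forecast that the transition state would be central holds: judged by how far the bond changes have come, the transition state is central.

B: Do the three bonds change as one?

A: Take the link from nitrogen to the carbonyl carbon: along the path N8-C2 lags behind C5-O9, and along the path N8-C2 lags behind C5-N8.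

B: What of the two bonds at C5 relative to each other?

A: On that pair, the blind forecast that C5-O9 would change before C5-N8 along the path stays open: the calculation does not settle it.

B: And the number of stages?

A: As to the form of the path, the forecast that the path would run in two stages does not hold: the path has a single stage.

B: Finish at the product end. What remains of the tie between the amine and carbon dioxide?

A: Watch the separation of N8 from C2 there: 99% into the stretch of the path in which the bonds change, the electronic energy at B3LYP-D3(BJ)/def2-SVP in the gas phase stands at 13.1 kcal/mol below the minimum at the reactant end of the path; C5-N8 is 1.46 Å long (bond order 0.99), C5-O9 is 3.08 Å long (0.00), N8-C2 is 2.18 Å long (0.20).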